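Let us put the two alkenes on the board, `C[C:9](C)=[CH:8]C=O` for the formyl member and `C[C:9](C)=[CH:8]C#N` for the cyano member. Both meet the same partner, `[CH:5]#[N+:6][CH2-:3]`. C9 carries two methyl groups in each alkene. C8 carries one hydrogen and the group we vary, formyl or cyano. Two bonds form, C5-C8 and C3-C9, while C8-C9 drops to a single bond and C5-N6 drops to a double bond. Each product is drawn as a five-membered ring. So the change sits directly on an atom that gains a bond, and C9, the other alkene atom that gains one, stands right next to it.

What should a single group on C8 do? The forecaster reasoned that the two methyl groups cancel between the members. It reasoned that the comparison comes down to how strongly each group pulls on the alkene. The forecaster judged a conjugated aldehyde to be a stronger acceptor than a conjugated nitrile. It expected the formyl group to leave more positive character on C9, the site a nucleophilic C3 would seek. The forecaster expected the formyl member to have the lower barrier and gave a size for the gap.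

A word on our convention: barriers are counted from the separated molecules; unless something else is named they are given in electronic energy, in the gas phase, at ωB97M-V/def2-TZVP//B3LYP-D3(BJ)/def2-SVP. As to the ordering of the pair, the blind forecast that the formyl member would have the lower barrier holds: the barrier in electronic energy above the separated molecules at ωB97M-V/def2-TZVP//B3LYP-D3(BJ)/def2-SVP in the gas phase for the cyano member, 8.7 kcal/mol, is higher than that for the formyl member, 5.9 kcal/mol. The blind forecast of 2.5 kcal/mol for the gap by which the formyl member would lie below the other, both barriers taken in electronic energy above the separated molecules at ωB97M-V/def2-TZVP//B3LYP-D3(BJ)/def2-SVP in the gas phase, came out 0.3 kcal/mol too small, which counts as a hit. Read from the formyl member to the cyano member, the barrier in electronic energy above the separated molecules at ωB97M-V/def2-TZVP//B3LYP-D3(BJ)/def2-SVP in the gas phase of the cyano member lies 2.8 kcal/mol above that of the formyl member.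

Now we look at each member's transition state. Bond orders are Wiberg bond orders in the IAO basis, at B3LYP-D3(BJ)/def2-SVP. Where on the path do we stand? The transition state is early in both members. We take C5-C8, the bond at the changed carbon, and then C3-C9. How far has each come in each member? The two members are about the same in the mean share of their change in bond order that the two forming bonds have made, the share of its change in bond order that C5-C8 has made and the share of its change in bond order that C3-C9 has made, all at the transition state.

How evenly do the two forming bonds change? The synchronicity at the transition state of the cyano member, 0.87, is larger than that at the transition state of the formyl member, 0.75.

Where does the step end? The reaction energy in electronic energy between the separate, relaxed molecules of the two sides at ωB97M-V/def2-TZVP//B3LYP-D3(BJ)/def2-SVP in the gas phase for the formyl member, -70.8 kcal/mol, and that for the cyano member, -69.9 kcal/mol, are about the same.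

One more pair of barriers stands on the board. The barrier in electronic energy above the separated molecules at B3LYP-D3(BJ)/def2-SVP in the gas phase for the formyl member, 3.3 kcal/mol, is lower than that for the cyano member, 6.0 kcal/mol.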